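Look with me at the groups on and beside the reacting atoms in this reaction: `C/[N:2]=[C:8](\c1cc(F)cc(F)c1)[O:9][c:7]1ccccc1>>C[N:2]([C:8](c1cc(F)cc(F)c1)=[O:9])[c:7]1ccccc1`. The step drawn here, read from left to right, is a Chapman rearrangement. What is the molecule on the left? It is an imidate, and you can read it along the chain C7-O9-C8-N2. C7 is a ring carbon of an unsubstituted phenyl group, and O9 joins that ring to C8. C8 carries O9, a double bond to N2, and a phenyl ring with two fluorines, each meta to C8. N2 carries a methyl group beside C8, and it has two neighbours in all. What is the molecule on the right? It is an amide built from the same atoms: neither side bears a formal charge, and no atom enters or leaves. Which bonds change? The phenyl group passes from O9 to N2: the C7-O9 bond breaks and the C7-N2 bond forms, joining the two ends of that chain. C8-N2 drops to a single bond. O9-C8 rises to a double bond. O9 is now the carbonyl oxygen of the product, with C8 as its one neighbour. And what do you find at nitrogen? N2 has three carbon neighbours: the methyl carbon, C8 and C7. Barriers are told in electronic energy, at B3LYP-D3(BJ)/def2-SVP; the structures are the gas-phase ones throughout, and a solvent model is laid on them in single-point calculations; a barrier is counted from the reactant at its lowest located minimum. This step has a barrier of 40.3 kcal/mol in the gas phase and one of 38.9 kcal/mol in a conductor-like polarizable continuum model of acetonitrile, a shift of -1.4 kcal/mol with the change of medium. In the class as counted, 151 steps, the same change of medium shifts the barrier by -2.1 kcal/mol in the median, and by -3.5 kcal/mol to -1.1 kcal/mol in eight of ten; this step, itself counted, lies within that span. For a further step that belongs to this class, to get the barrier in the conductor-like model of acetonitrile, take 2.1 kcal/mol off the one in the gas phase, plus or minus 1.4 kcal/mol (so far does the span reach from its median); the margin is as wide as the shift scatters in the class and says nothing of a model's accuracy; with 1.4 kcal/mol of margin on 2.1 kcal/mol, eight cases of ten share the sign of the shift, while its size runs from -3.5 kcal/mol to -1.1 kcal/mol. With this step's own numbers the rule reads 40.3 kcal/mol less 2.1 kcal/mol, or 38.2 kcal/mol; the barrier computed in the conductor-like model of acetonitrile is 38.9 kcal/mol, so that 0.7 kcal/mol lies between the two, inside the margin; without the 2.1 kcal/mol of the rule the gap is 1.4 kcal/mol.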